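`C[N+:8]([CH-:3][C:7](CC#N)=[CH2:2])=[CH2:5]`

Which of the bonds C5-C2, C3-C7, N8-C5 and C7-C2 have to be made, and which have to change, in `C[N+:8]([CH-:3][C:7](CC#N)=[CH2:2])=[CH2:5]>>C[N:8]1[CH:3]=[C:7](CC#N)[CH2:2][CH2:5]1`?

As drawn, from left to right, this step is a 1,5-electrocyclisation of a C-vinyl azomethine ylide.

Let us take the reactant atom by atom. It is an open chain, and its five reacting atoms run in the order C5, N8, C3, C7, C2. C5 is a methylene end, bearing two hydrogens and joined to N8 by a double bond. N8 carries a methyl group and the formal positive charge. C3 bears one hydrogen and the formal negative charge, and it is joined to N8 and to C7 by single bonds. C7 bears a cyanomethyl group, whose cyano group stands one carbon away from the chain and takes part in none of the bond changes. C2 is the other methylene end, joined to C7 by a double bond. The molecule as a whole is neutral, with the two formal charges on neighbouring atoms.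

Now the changes. C5-C2 forms, and this is the one new bond of the step. Every other change is one of order. N8-C5 drops to a single bond, C7-C2 drops to a single bond, and C3-C7 rises to a double bond. Nothing is lost from the molecule and no hydrogen moves, so the reactant and the product are isomers.

The product has a new five-membered ring made of N8, C3, C7, C2 and C5, with its double bond between C3 and C7. N8 is now a neutral ring nitrogen bearing its methyl group, and C2 and C5 are ring methylenes.

On geometries from B3LYP-D3(BJ)/def2-SVP throughout: electronic energies in the gas phase, with barriers from the reactant at its lowest located minimum. 11.5 kcal/mol at B3LYP-D3(BJ)/def2-SVP, 12.5 kcal/mol at B3LYP-D3(BJ)/def2-TZVP: this step's barrier moves by +1.0 kcal/mol between the two. For that change the class's median is +0.5 kcal/mol over 93 steps computed alike; eight of ten lie between +0.3 kcal/mol and +1.0 kcal/mol; this step lies at the upper edge of that span. A small median move, +0.5 kcal/mol: what counts on a next step of this class computed alike is the allowance, 0.5 kcal/mol around the barrier at B3LYP-D3(BJ)/def2-SVP with the median added: it held in eight of ten or more of these steps. On this step itself 11.5 kcal/mol with the median added gives 12.0 kcal/mol, 0.5 kcal/mol from the 12.5 kcal/mol at B3LYP-D3(BJ)/def2-TZVP: within that allowance; with nothing added the two barriers lie 1.0 kcal/mol apart; this step is one of the 93 steps counted.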